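The one bond to be broken in `C[C@@H:9]1[O:5][CH:2]=[C:3]1c1ccc([N+](=O)[O-])cc1>>C/[CH:9]=[C:3](\c1ccc([N+](=O)[O-])cc1)[CH:2]=[O:5]` is O5-C9. The step drawn here, read from left to right, is a four-electron ring opening of a 2H-oxete. The reactant holds a four-membered ring of one oxygen and three carbon atoms, running C9, O5, C2, C3 and back to C9. O5 is bonded to C2 and to C9 by single bonds, C2 and C3 share the one double bond of the ring, and a single bond joins C3 to C9. C9 is the saturated ring carbon: it bears a methyl group and one hydrogen, and it is a stereocentre, drawn with one defined configuration. C2 bears one hydrogen. C3 bears an aryl ring, a benzene ring with a nitro group para to the point of attachment. That aryl ring stays on C3 on both sides of the arrow, and the nitro group stands apart from every bond on the list. One molecule stands on each side of the arrow, and the product is an isomer of the reactant. O5-C9 breaks, and with it the four-membered ring opens. O5-C2 rises to a double bond. C3-C9 rises to a double bond. C2-C3 drops to a single bond. The product is an open-chain unsaturated aldehyde, in which C2 bears the carbonyl oxygen O5 and its hydrogen, and the new alkene carbon C9 bears the methyl group and its hydrogen. As drawn, the new double bond between C3 and C9 has the methyl group on C9 cis to the aryl ring on C3. In this class one molecule passes through the saddle point; level, geometries and harmonic frequencies: B3LYP-D3(BJ)/def2-SVP; an ideal gas, 298.15 K, 1 atm; barriers count from the reactant at its lowest located minimum. The Gibbs free energy of activation is the electronic barrier plus the changes in zero-point energy and thermal enthalpy, plus the entropy term, which is minus the temperature times the change in entropy. This reaction's barrier: 23.0 kcal/mol in electronic energy, 21.1 kcal/mol in free energy; the correction is -1.9 kcal/mol. The entropy term alone comes to -0.1 kcal/mol: a single molecule keeps its translation and nearly all its rotation on the way to the saddle point. In the 212 reactions counted for this class the median correction is -1.9 kcal/mol, four in five from -2.6 kcal/mol to -1.0 kcal/mol; here it lies inside that range. For a further reaction of the class: its electronic barrier less 1.9 kcal/mol, margin 0.9 kcal/mol: enough in at least four of five counted reactions. Here: 21.1 kcal/mol with the median correction, 21.1 kcal/mol by the calculation: 0.0 kcal/mol apart, inside the margin.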